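How does this sulfur ring open, and how far does its barrier move from one kind of calculation to the other?

Start with the groups on the reacting atoms in `C[Si](C)(C)C[C:4]1=[CH:3][S:5][C@H:7]1C>>C[Si](C)(C)C/[C:4](=[CH:7]\C)[CH:3]=[S:5]`: on the left, C7 carries a methyl group and one hydrogen and is a stereocentre, C3 carries one hydrogen, and C4 carries a trimethylsilylmethyl group, whose silicon stands one methylene away from the ring.

The step drawn here, read from left to right, is a four-electron ring opening of a 2H-thiete.

The reactant is a four-membered ring made of S5, C3, C4 and C7, with sulfur bonded to both C3 and C7 and the one ring double bond between C3 and C4. The bond that breaks is S5-C7, and the ring opens there. S5-C3 rises to a double bond. C4-C7 rises to a double bond. C3-C4 drops to a single bond. The product is an open chain: S5 now bears C3 alone, as the sulfur end of a thioaldehyde, and C7 is an alkene carbon with its methyl group and hydrogen.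

Counted from the reactant at its lowest located minimum: electronic energies, gas phase, geometries from B3LYP-D3(BJ)/def2-SVP throughout.

22.4 kcal/mol at B3LYP-D3(BJ)/def2-SVP, 22.6 kcal/mol at B3LYP-D3(BJ)/def2-TZVP: this step's barrier moves by +0.2 kcal/mol between the two.

The moves of 106 steps computed alike in its class have the median 0.0 kcal/mol; between -0.3 kcal/mol and +0.6 kcal/mol fall eight of ten moves: this step lies inside that span.

The class's median move, 0.0 kcal/mol, is slight, and the allowance is what counts; take what B3LYP-D3(BJ)/def2-SVP gives for the barrier of a next step computed alike, add the class's median, and the result estimates the B3LYP-D3(BJ)/def2-TZVP barrier within an allowance of 0.6 kcal/mol: in the class itself that held for eight of ten or more of the steps.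

Left as it stands, this step's 22.4 kcal/mol at B3LYP-D3(BJ)/def2-SVP lies 0.2 kcal/mol from its barrier at B3LYP-D3(BJ)/def2-TZVP; with the median added the sum reads 22.4 kcal/mol and misses by 0.2 kcal/mol: within the allowance.

This step is one of the 106 steps counted.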